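`CO[C@@H:6]1[CH:1]=[C:4](C(F)(F)F)[O:3]1`

How much of the barrier to opening a four-membered ring hangs on the one group that sits on C6? Start with the methoxy member, drawn with its product: `CO[C@@H:6]1[CH:1]=[C:4](C(F)(F)F)[O:3]1>>CO/[CH:6]=[CH:1]/[C:4](C(F)(F)F)=[O:3]`. The ring holds O3, C4, C1 and C6, and a trifluoromethyl group stands on C4. O3-C6 breaks. O3-C4 rises to a double bond, C1-C6 rises to a double bond, and C4-C1 drops to a single bond. The cyclopropyl member carries the same ring and the same trifluoromethyl group: `FC(F)(F)[C:4]1=[CH:1][C@@H:6](C2CC2)[O:3]1>>FC(F)(F)[C:4](/[CH:1]=[CH:6]/C1CC1)=[O:3]`. The one change is the group on C6, an atom that loses a bond in this step.

A sceptic has three things to settle. What does the change do to the barrier? What differs at the transition state? Where does each member end up?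

The barrier needs a convention for its energies: unless something else is named, an energy here is an electronic energy at ωB97M-V/def2-TZVP on geometries from B3LYP-D3(BJ)/def2-SVP in the gas phase, and a barrier is counted from the reactant at its lowest located minimum. In the calculation, from the cyclopropyl member to the methoxy member the barrier in electronic energy above the reactant at its lowest located minimum at ωB97M-V/def2-TZVP//B3LYP-D3(BJ)/def2-SVP in the gas phase goes down by 9.1 kcal/mol, from 20.4 kcal/mol to 11.3 kcal/mol.

Now the transition states, where a single energy says nothing about the bonds. The varied group stands on C6, and C6 is one end of the breaking bond. The bond to ask about next is O3-C6, together with the atoms at its two ends. A word on the measures used: the charges are IAO charges and the bond orders are of Wiberg's kind, in the IAO basis, at B3LYP-D3(BJ)/def2-SVP. At the oxygen end and along the bond itself, the two members are about the same in the O3-C6 distance and the charge on O3, all at the transition state. What about the carbon that bears the group? Here the charge on C6 at the transition state of the methoxy member, 0.27 e, is more positive than that at the transition state of the cyclopropyl member, 0.11 e.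

How far along the path does each saddle point stand? In the optimised structures, the transition state is central in both members.

Where does the step finish, once the ring has opened to the chain? For the two products, the reaction energy in electronic energy between the reactant and the product, each at its lowest located minimum at ωB97M-V/def2-TZVP//B3LYP-D3(BJ)/def2-SVP in the gas phase for the methoxy member, -27.5 kcal/mol, is lower than that for the cyclopropyl member, -26.4 kcal/mol.

A final check remains: what does the method behind the geometries report for the two barriers by itself? There, the barrier in electronic energy above the reactant at its lowest located minimum at B3LYP-D3(BJ)/def2-SVP in the gas phase for the cyclopropyl member, 17.5 kcal/mol, is higher than that for the methoxy member, 8.6 kcal/mol.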